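`COc1cccc([C:4]2=[CH:2][CH2:1][C:8](=O)[O:5][C@H:7]2C)c1`

How far does the barrier for this ring's loss of carbon dioxide depend on the kind of calculation, and what should I allow for on the next ring of its class?

Let us start with what has to break, C1-C8 and C7-O5, in the step `COc1cccc([C:4]2=[CH:2][CH2:1][C:8](=O)[O:5][C@H:7]2C)c1>>COc1cccc(/[C:4]([CH:2]=[CH2:1])=[CH:7]/C)c1.O=[C:8]=[O:5]`. As drawn, from left to right, this step is a retro-hetero-Diels-Alder loss of carbon dioxide from a 3,6-dihydro-2-pyranone to a diene.

Look at the reactant from the ring outward. Its six-membered ring runs C4, C2, C1, C8, O5, C7 and back to C4, with O5 as the one ring oxygen. C8 is the carbonyl carbon of the ring's ester group, bonded to C1, to O5 and to an oxygen outside the ring. C1 is a methylene carbon with two hydrogens, placed between C8 and C2. C2 bears one hydrogen and is joined by the ring's double bond to C4. C4 carries the meta-methoxyphenyl group. C7 is the ring's stereocentre, with one hydrogen and a methyl group, and it is linked to both C4 and O5.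

Breaking C1-C8 and C7-O5 cuts the ring in two places and frees C8 with both its oxygens as carbon dioxide, in which O5-C8 rises to a double bond. The carbons C1, C2, C4 and C7 make up the diene: C1-C2 rises to a double bond, C4-C7 rises to a double bond, and C2-C4 drops to a single bond. C1 is now a terminal methylene, and C7 bears its hydrogen and its methyl group, the methyl trans to the aryl group on C4 as drawn.

Both barriers are electronic energies in the gas phase, counted from the reactant at its lowest located minimum, on geometries from B3LYP-D3(BJ)/def2-SVP. The barrier of this step: 51.5 kcal/mol at M06-2X/def2-TZVP; 50.5 kcal/mol at ωB97M-V/def2-TZVP; the move, -1.0 kcal/mol. The 476 steps of its class computed alike show -1.4 kcal/mol in the median for that change, eight of ten between -1.8 kcal/mol and -0.9 kcal/mol: this step lies inside that span. In eight of ten or more of these steps the class's median, added to the barrier at M06-2X/def2-TZVP, gave the barrier at ωB97M-V/def2-TZVP to within 0.5 kcal/mol: on a next step of the class computed alike allow for that much. This step's own sum, 50.1 kcal/mol, misses its barrier at ωB97M-V/def2-TZVP by 0.4 kcal/mol: within the allowance.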